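Bonds to make and break in `Cc1ncc(-c2c(C)cc(C)c(N(C[CH:5]=[CH2:7])C(=O)c3ccc(OCc4ccccn4)cc3)[c:9]2)[nH]1>>Cc1ncc(-c2c(C)cc(C)c3[c:9]2[C@H:5]([CH2:7])CN3C(=O)c2ccc(OCc3ccccn3)cc2)[nH]1`: C5-C9 forms, C7-C5 becomes single, and no bond is cut in the drawing. In kind, the step is a closure of a five-membered ring by an aryl radical at an allyl group.

Now the neighbours, for my own later reference. In the reactant as drawn, C9 carries the unpaired electron. It sits in the benzene ring between the carbon bearing the methylimidazole ring and the carbon bearing the amide nitrogen. Two methyl groups stand on other carbons of that benzene ring. C5 is the inner alkene carbon, bonded to C7 and to the methylene group on the nitrogen, and C7 is the terminal methylene. The nitrogen also holds a benzoyl group, whose ring carries a pyridylmethoxy group. In the product as drawn, the unpaired electron stands on C7, and C5 is a stereocentre.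

Open questions: how close are C5 and C9 in the transition state? What does C7-C5 look like there? How high is the barrier, and where does the step finish?

The calculation finds C5-C9 of length 2.30 Å at the transition state, beside C7-C5 of length 1.34 Å in the transition structure. Set beside that are C7-C5 measuring 1.33 Å at the reactant end and C7-C5 measuring 1.48 Å at the product end. The new bond appears as C5-C9 measuring 1.53 Å at the product end.

A note on the energies: the measure is gas-phase electronic energy, from the reactant-side minimum. Both geometries and energies come from OrbMol v2, a neural network potential. Closing the ring meets a barrier of 2.9 kcal/mol. The step closes with a -34.1 kcal/mol reaction energy from one end of the path to the other. The path was followed from one starting conformer. The potential was fitted to ωB97M-V with def2-TZVPD.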